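The step as drawn is `O(C[CH:1]=[CH2:3])c1c(c(CC=C(C)C)c2c([c:5]1)c1COc3c(ccc(c3)O)-c1o2)O>>c1c2-c3oc4c(c3COc2cc(c1)O)[c:5]1c(c(O)c4CC=C(C)C)OC[CH:1][CH2:3]1`. C5 is a ring carbon that bears no hydrogen and carries the unpaired electron. One neighbour of C5 is the ring carbon holding the allyloxy group, whose oxygen is joined through a methylene group to C1, and C1 is doubly bonded to the terminal methylene carbon C3. The other neighbour of C5 is a carbon shared with the fused oxygen-containing ring. Further round the same benzene ring stand a hydroxyl group and a dimethylallyl chain. Between the two drawings, C3-C5 forms and C3-C1 falls to a single bond; no bond is drawn as breaking. In the product, C1 carries the unpaired electron.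

In kind, the step is a six-membered ring closure by an aryl radical on an allyl group.

How close do C3 and C5 come at the saddle point, and how far has C3-C1 stretched there? The computed structure shows C3-C5 measuring 2.30 Å at the saddle, alongside C3-C1 at 1.35 Å in the transition structure. Set beside these are C3-C1 at 1.32 Å at the path's start and C3-C1 at 1.48 Å at the end of the path. The new bond stands as C3-C5 at 1.51 Å at the path's end.

How high does the barrier lie, and where does the step finish? For the energies, barriers start from the starting minimum, in gas-phase free energy (1 atm, 298 K, low modes after Grimme). A neural network potential named OrbMol v2 yielded geometries and energies. The calculation returns a barrier of 7.5 kcal/mol. The ring closure comes with a reaction energy of -37.6 kcal/mol from one end of the path to the other. The path was followed from one starting conformer. The potential was fitted to ωB97M-V/def2-TZVPD.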